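In `CC(C)(C)[C:4]#[CH:8].Br[B:2](Br)[Br:5]>>CC(C)(C)/[C:4](=[CH:8]/[Br:5])[B:2](Br)Br`, two bonds have to be made, C4-B2 and C8-Br5, and one has to be broken, B2-Br5. The step drawn here, read from left to right, is a haloboration of an alkyne, boron and the halogen adding to one side over four centres. The first reactant, `[CH:8]#[C:4]C(C)(C)C`, is a terminal alkyne: a triple bond joins C4 and C8, C4 carries a tert-butyl group and C8 carries a hydrogen atom. The second reactant, `Br[B:2](Br)[Br:5]`, is boron tribromide, in which B2 is bonded to three bromine atoms, Br5 among them. The product, `CC(C)(C)/[C:4](=[CH:8]/[Br:5])[B:2](Br)Br`, is a trisubstituted bromoalkene that carries a dibromoboryl group. Boron is attached at the internal alkyne carbon, C4, and bromine at the terminal carbon, C8. Br5 passes from B2 to C8. C4-C8 is drawn as a double bond on the product side. In the product, C4 bears the tert-butyl group and B2, C8 bears its hydrogen atom and Br5, and B2 bears two bromine atoms beside C4. Across C4-C8, the drawing places Br5 on the side of B2 and opposite the tert-butyl group. By reaction energy is meant the difference between the separate, relaxed molecules of the two sides; the two levels differ in how the energy is computed, not in the structures: the geometries are those of B3LYP-D3(BJ)/def2-SVP; the comparison is of electronic energies in the gas phase. For this step the calculation gives a reaction energy of -17.2 kcal/mol at M06-2X/def2-TZVP and of -18.5 kcal/mol at ωB97M-V/def2-TZVP; the shift is -1.3 kcal/mol. Over 62 counted steps of this class, the shift has a median of -1.2 kcal/mol, eight of ten from -1.7 kcal/mol to -0.5 kcal/mol; this step is among those counted and lies inside that span. As to a further step of the class, the reaction energy at ωB97M-V/def2-TZVP is estimated as the one at M06-2X/def2-TZVP less 1.2 kcal/mol; 0.7 kcal/mol is the margin, that span's farthest reach from its median; it is the shift's spread that the margin measures: how near either level comes to the true value is another matter. Worked on this step, -17.2 kcal/mol less 1.2 kcal/mol makes -18.4 kcal/mol; the calculation at ωB97M-V/def2-TZVP has -18.5 kcal/mol; the difference, 0.1 kcal/mol, is inside the margin.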